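Question: what does "the barrier" mean for the ring closure of `[CH2:3]=[CH:1]/[CH:5]=[CH:4]\[CH:9]=[CH:2]/c1ccccc1` to `C1=CC[C@@H](c2ccccc2)C=C1`, and how does its value depend on the kind of energy and on the starting point of the count?

The reactant is an open chain of six carbon atoms with three double bonds. One end, C2, bears a phenyl group and one hydrogen. The other end, C3, is an unsubstituted methylene end. In the product C2 and C3 are joined, so a six-membered ring closes: C3-C2 forms, and no bond is broken. C3-C1, C5-C4 and C9-C2 each drop to a single bond, while C1-C5 and C4-C9 each rise to a double bond. C2 becomes a tetrahedral stereocentre that still carries the phenyl group.

The forecaster reasoned that the phenyl group would stabilise the reactant through conjugation with the chain, which should work against the closure. It reasoned that the same group could also delocalise the transition state slightly, so the barrier should stay near that of an unsubstituted chain of this kind. For the reaction energy, the forecaster argued that trading a pi bond for a sigma bond should be favourable. It expected the loss of conjugation between the phenyl group and the chain to take back part of that gain.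

The convention comes before any value: unless something else is named, an energy here is an electronic energy at ωB97M-V/def2-TZVP on geometries from B3LYP-D3(BJ)/def2-SVP in the gas phase, and a barrier is counted from the reactant at its lowest located minimum. The calculation gives a barrier of 32.7 kcal/mol in electronic energy above the reactant at its lowest located minimum at ωB97M-V/def2-TZVP//B3LYP-D3(BJ)/def2-SVP in the gas phase. On this quantity, the blind forecast of 30.0 kcal/mol for the barrier in electronic energy above the reactant at its lowest located minimum at ωB97M-V/def2-TZVP//B3LYP-D3(BJ)/def2-SVP in the gas phase came out 2.7 kcal/mol too low. On the energy of the whole step, the blind forecast of -13.0 kcal/mol for the reaction energy in electronic energy between the separate, relaxed molecules of the two sides at ωB97M-V/def2-TZVP//B3LYP-D3(BJ)/def2-SVP in the gas phase came out 4.7 kcal/mol too high.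

Now the kind of energy is varied. For the zero-point energy, going from electronic energy to electronic energy with zero-point energy moves the barrier by 0.6 kcal/mol, which counts as about the same. The enthalpy of activation is the difference in enthalpy between the transition state and the reactant, that is, the electronic energy difference with zero-point and thermal terms added. For this system, going from electronic energy to enthalpy lowers the barrier by 1.3 kcal/mol. With the entropy term included, the calculation gives a barrier of 33.4 kcal/mol in free energy (harmonic, 1 atm) above the reactant at its lowest located minimum at ωB97M-V/def2-TZVP//B3LYP-D3(BJ)/def2-SVP in the gas phase. With the other treatment of the low modes, going from electronic energy to free energy (low modes after Grimme, 1 atm) moves the barrier by 0.4 kcal/mol, which counts as about the same. At the other standard state, going from electronic energy to free energy (harmonic, 1 M) moves the barrier by 0.7 kcal/mol, which counts as about the same.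

Finally the starting point of the count is varied. For the same saddle point the calculation also gives a barrier of 25.5 kcal/mol in electronic energy above the minimum at the reactant end of the path at ωB97M-V/def2-TZVP//B3LYP-D3(BJ)/def2-SVP in the gas phase.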